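What the forecaster could see were the two structures, the bonds that change, the level, the medium and the question asked, but it could see no number of the calculation. The step is drawn as `C[C:4](=[CH2:1])[C:7](F)=[CH2:2].C1COC(C[CH:3]=[O:8])O1>>C[C:4]1=[C:7](F)[CH2:2][O:8][C@H:3](CC2OCCO2)[CH2:1]1`. The step drawn here, read from left to right, is a hetero-Diels-Alder reaction of a diene with a heterodienophile. Partner A is `[CH2:1]=[C:4](C)[C:7](=[CH2:2])F`, which bears C1, C2, C4 and C7, and partner B is `[O:8]=[CH:3]CC1OCCO1`, which bears C3 and O8.

The structures alone show a good deal. In partner A, the methyl group stands on C4 and the fluorine on C7, while C1 and C2 are the two methylene ends. In partner B, C3 and O8 make up the aldehyde group, and a methylene link joins C3 to a ring of five atoms that holds two oxygens. The new bonds are C1-C3 and C2-O8. C4-C7 rises to a double bond, and C1-C4, C7-C2 and C3-O8 each drop to a single bond. The product is a ring of six atoms, closed through C1, C3, O8, C2, C7 and C4.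

The forecaster judged the aldehyde an ordinary one with no activating group. It reasoned that the carbonyl group would be a weak partner without a catalyst in the gas phase. Bringing two molecules together was thought to add a free-energy penalty to the electronic barrier. The forecaster inferred a figure for the free-energy barrier from these two costs. It reasoned that the two new bonds would form unevenly. The forecaster argued that the electrophilic carbonyl carbon C3 should make C1-C3 the more advanced bond. It expected C2-O8 to trail and to be appreciably longer, because it mistakenly pictured the oxygen as the softer atom, when oxygen is in fact harder than carbon. It guessed a length for each of the two bonds. The forecaster reasoned that a moderately exergonic step should have a transition state in the central region. It pictured both new bonds as still distant from their final lengths, and it pictured the diene as having lost much of its planarity. The forecaster concluded that the transition state would be central.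

The calculation now takes up these questions in turn, beginning with the energies. Unless something else is named, barriers are counted from the separated molecules and given in free energy (low modes after Grimme, 1 M), in the gas phase, at ωB97M-V/def2-TZVP//B3LYP-D3(BJ)/def2-SVP. Between the two ends of the step lies a -10.7 kcal/mol reaction energy at ωB97M-V/def2-TZVP//B3LYP-D3(BJ)/def2-SVP in the gas phase, in free energy (low modes after Grimme, 1 M), between the separate, relaxed molecules of the two sides. The frontier orbitals of the separated molecules give a first look at the partners. Partner A has the HOMO of partner A at -6.6 eV at B3LYP-D3(BJ)/def2-SVP and the LUMO of partner A at -0.9 eV at B3LYP-D3(BJ)/def2-SVP. Partner B has the HOMO of partner B at -6.9 eV at B3LYP-D3(BJ)/def2-SVP and the LUMO of partner B at -0.8 eV at B3LYP-D3(BJ)/def2-SVP. The gap from the HOMO of partner A to the LUMO of partner B at B3LYP-D3(BJ)/def2-SVP, 5.8 eV, and the gap from the HOMO of partner B to the LUMO of partner A at B3LYP-D3(BJ)/def2-SVP, 6.0 eV, are about the same.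

The saddle point can next be split into the two distorted partners and the contact between them. The 27.9 kcal/mol of electronic energy to distort partner A, the 18.8 kcal/mol of electronic energy to distort partner B and the electronic interaction energy of -24.6 kcal/mol between them add up to the barrier of 22.1 kcal/mol in electronic energy above the separated molecules at B3LYP-D3(BJ)/def2-SVP in the gas phase. The electronic distortion energy of partner B at B3LYP-D3(BJ)/def2-SVP in the gas phase, 18.8 kcal/mol, is smaller than that of partner A, 27.9 kcal/mol. The barrier, counted from the separated molecules, moves by 0.8 kcal/mol on the way from the gas phase into the SMD (solvation model based on density) continuum model of toluene, at B3LYP-D3(BJ)/def2-SVP, in electronic energy: the two values count as about the same. The barrier, counted from the separated molecules, moves by 0.8 kcal/mol on the way from the gas phase into the SMD (solvation model based on density) continuum model of acetonitrile, at B3LYP-D3(BJ)/def2-SVP, in electronic energy: the two values count as about the same.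

The barrier in free energy remains. Level after level on the same structures (the saddle point and the minima on both sides, from B3LYP-D3(BJ)/def2-SVP), the barrier in free energy (low modes after Grimme, 1 M) above the separated molecules in the gas phase reads 36.4 kcal/mol at B3LYP-D3(BJ)/def2-SVP, 44.1 kcal/mol at M06-2X/def2-TZVP, 39.5 kcal/mol at ωB97X-D/def2-SVP, 44.1 kcal/mol at ωB97X-D/def2-TZVP and 43.3 kcal/mol at ωB97M-V/def2-TZVP. The blind forecast of 37.0 kcal/mol for the barrier in free energy (low modes after Grimme, 1 M) above the separated molecules at ωB97M-V/def2-TZVP//B3LYP-D3(BJ)/def2-SVP in the gas phase lies 6.3 kcal/mol under the calculated value.

The geometry of the saddle point comes next, and the optimised structure has C1-C3 measuring 1.97 Å at the transition state. The forecast of 2.05 Å for C1-C3 is 0.08 Å longer than the calculated value and counts as a hit. The oxygen end of the new ring shows C2-O8 measuring 2.07 Å. Turning to this distance, the forecast of 2.35 Å for C2-O8 is 0.28 Å longer than the calculated value. The product has C1-C3 measuring 1.55 Å at the product end of the path and C2-O8 measuring 1.41 Å.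

Charges and bond orders describe the same point in electronic terms. For these quantities, the charges are IAO charges and the bond orders are of Wiberg's kind, in the IAO basis, at B3LYP-D3(BJ)/def2-SVP. Partner A has given up 0.21 e of charge at the transition state, and partner B has taken up 0.21 e of charge at the transition state. On the atoms of the new carbon-oxygen bond, the path goes from -0.33 e on C2 at the reactant end of the path to -0.18 e on C2 at the transition state, and from -0.38 e on O8 at the reactant end of the path to -0.46 e on O8 at the transition state.

The computed bond orders give C1-C3 with a bond order of 0.52 and C2-O8 with a bond order of 0.34. The carbon frame of partner A has C4-C7 with a bond order of 1.34, C1-C4 with a bond order of 1.35 and C7-C2 with a bond order of 1.47. The carbonyl group of partner B has C3-O8 with a bond order of 1.41. Along the path the bonds change in one stage. C1-C3 has made 53% of its change in bond order at the transition state, and C2-O8 has made 35% of its change in bond order. The two forming bonds have made 44% of their change in bond order on average. The blind forecast that the transition state would be central holds: this is a central transition state.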